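In the reactant `C[C:3](=O)[C:9](=O)[C:1]#[CH:7]` an acetyl group, whose carbonyl carbon is C3, is bonded to a second carbonyl carbon, C9. C9 in turn carries an ethynyl group made of C1 and the terminal carbon C7, which bears a hydrogen. In the product `C[C:3](=O)[CH:7]=[C:1]=[C:9]=O` the acetyl carbon C3 sits on C7, and the atoms C7, C1 and C9 with the oxygen on C9 make a chain of cumulated double bonds. As drawn, C3-C7 forms and C9-C3 breaks. The triple bond C1-C7 drops to a double bond, and C9-C1 rises to a double bond. No second molecule takes part. The reacting atoms C3, C9, C1 and C7 form a ring of four atoms at the transition state.

From the structures alone, a forecaster reasoned that the acetyl group should bridge C9 and C7 in a single passage, with no hidden intermediate expected on the way. The forecaster thought that the molecule would begin by stretching C9-C3, and that C3 could reach C7 only afterwards, so that the breaking bond should change ahead of the forming one. The forecaster argued that the product would lose the conjugation of the reactant and should lie above it, so that the transition state should come late. A tight four-centre arrangement and a strong carbon-carbon bond to break were expected to make the barrier large, and the forecaster committed to a value on these grounds.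

Two conventions are needed to follow the path. For the energies, the level is B3LYP-D3(BJ)/def2-SVP in the gas phase and the energies are given in electronic energy, unless something else is named; a barrier is counted from the minimum at the reactant end of the path. For the bonds, by bond order is meant the Wiberg bond order in the IAO basis.

The place to look on the way up from the reactant end is the pair of bonds at the acetyl carbon, the one to C9 and the contact to C7: at 24% of the stretch of the path in which the bonds change the electronic energy at B3LYP-D3(BJ)/def2-SVP in the gas phase is 33.1 kcal/mol above the minimum at the reactant end of the path, with C3-C7 at 2.39 Å (bond order 0.09), C9-C3 at 1.66 Å (0.77). The next thing to look at is the same pair of distances at the top of the profile, where C3 stands between its old and its new partner. There, at 54% of that stretch the energy is 60.0 kcal/mol, with C3-C7 at 2.01 Å (bond order 0.40), C9-C3 at 1.94 Å (0.39). Where does the saddle point lie? The transition state comes at 54% of the stretch of the path in which the bonds change.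

How do the two bonds at C3 share the stretch between them? The calculation locates their midpoints: C9-C3 reaches half of its change at 50% of that stretch, and C3-C7 reaches half of its change at 59% of that stretch. As to the sequence, the blind forecast that C9-C3 would change before C3-C7 along the path has the numbers leaning in its favour: they put C9-C3 ahead, though not by enough on every measure for a firm call. Regarding the place of the saddle point, the forecast that the transition state would be late does not hold: judged by how far the bond changes have come, the transition state is central. The forecast that the path would run in one stage holds: the path runs in one stage.

There remains the height of the climb. The path itself gives a barrier in electronic energy above the minimum at the reactant end of the path at B3LYP-D3(BJ)/def2-SVP in the gas phase that comes to 60.0 kcal/mol. A single-point energy on the same geometries yields a barrier in electronic energy above the minimum at the reactant end of the path at ωB97M-V/def2-TZVP//B3LYP-D3(BJ)/def2-SVP in the gas phase that comes to 64.0 kcal/mol. On this quantity, the blind forecast of 44.0 kcal/mol for the barrier in electronic energy above the minimum at the reactant end of the path at B3LYP-D3(BJ)/def2-SVP in the gas phase came out 16.0 kcal/mol too low.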